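All right, let us put the step on the board: `CC(=O)/[CH:3]=[N+:2](/C)[O-:5].CCN(C)[C:1]#[N:8]>>CCN(C)[C:1]1=[N:8][C@@H:3](C(C)=O)[N:2](C)[O:5]1`. On the left, C3 carries an acetyl group and one hydrogen, and it is double-bonded to N2. N2 carries a methyl group and O5, with the formal positive charge on N2 and the formal negative charge on O5. In the other molecule, C1 belongs to the cyano group and sits on a nitrogen that bears an ethyl group and a methyl group, while N8 is the terminal atom. As drawn, from left to right, this step is a 1,3-dipolar cycloaddition of a nitrone to a cyano group. Two bonds form, C3-N8 and O5-C1. C3-N2 drops to a single bond, and C1-N8 drops from a triple to a double bond. The product holds a ring of five atoms.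

How high is the saddle point between these two molecules, and in which kind of energy do we count it? How far does that figure move with the level of theory and with the medium?

We fix our convention now: the level is ωB97M-V/def2-TZVP//B3LYP-D3(BJ)/def2-SVP in the gas phase, the energies are given in electronic energy and a barrier is counted from the separated molecules, unless something else is named. On that footing, the calculation gives an 11.4 kcal/mol barrier above the separated molecules, in electronic energy at ωB97M-V/def2-TZVP//B3LYP-D3(BJ)/def2-SVP in the gas phase.

Now we walk through the kinds of energy for this one saddle point. With zero-point energy counted in, we write a 12.6 kcal/mol barrier above the separated molecules, in electronic energy with zero-point energy at ωB97M-V/def2-TZVP//B3LYP-D3(BJ)/def2-SVP in the gas phase. Enthalpy comes next, and we note a 12.1 kcal/mol barrier above the separated molecules, in enthalpy at ωB97M-V/def2-TZVP//B3LYP-D3(BJ)/def2-SVP in the gas phase. For free energy, the board carries a 25.6 kcal/mol barrier above the separated molecules, in free energy (harmonic, 1 atm) at ωB97M-V/def2-TZVP//B3LYP-D3(BJ)/def2-SVP in the gas phase.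

The treatment of low modes after Grimme places each vibration's entropy between that of a harmonic oscillator and that of a free rotor, the softer the vibration the closer to the rotor, and it leaves zero-point energy and enthalpy harmonic. With that treatment we write a 26.5 kcal/mol barrier above the separated molecules, in free energy (low modes after Grimme, 1 atm) at ωB97M-V/def2-TZVP//B3LYP-D3(BJ)/def2-SVP in the gas phase. We change the standard state and arrive at a 23.7 kcal/mol barrier above the separated molecules, in free energy (harmonic, 1 M) at ωB97M-V/def2-TZVP//B3LYP-D3(BJ)/def2-SVP in the gas phase. That same standard state, with the low modes after Grimme, brings a 24.6 kcal/mol barrier above the separated molecules, in free energy (low modes after Grimme, 1 M) at ωB97M-V/def2-TZVP//B3LYP-D3(BJ)/def2-SVP in the gas phase.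

Then comes the level of theory. We hold the geometries as they are and change only the method. With the saddle point and the minima on both sides kept as optimised at B3LYP-D3(BJ)/def2-SVP, the barrier in electronic energy above the separated molecules in the gas phase comes to 8.6 kcal/mol at B3LYP-D3(BJ)/def2-SVP, 16.7 kcal/mol at B3LYP/6-31G(d), 9.5 kcal/mol at M06-2X/6-31G(d) and 11.4 kcal/mol at ωB97M-V/def2-TZVP. Now we take the differences. With B3LYP-D3(BJ)/def2-SVP as the reference, B3LYP/6-31G(d)//B3LYP-D3(BJ)/def2-SVP gives a barrier, counted from the separated molecules, that is 8.1 kcal/mol higher, in electronic energy in the gas phase. In the same way, with B3LYP-D3(BJ)/def2-SVP as the reference, M06-2X/6-31G(d)//B3LYP-D3(BJ)/def2-SVP moves the barrier, counted from the separated molecules, by no more than 0.9 kcal/mol, in electronic energy in the gas phase: the two values count as about the same.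

Last comes the medium, and we begin with one solvent. Here, the barrier, counted from the separated molecules, rises by 6.1 kcal/mol on the way from the gas phase into a conductor-like polarizable continuum model of acetonitrile, at B3LYP-D3(BJ)/def2-SVP, in electronic energy. With the second model of that solvent, the barrier, counted from the separated molecules, rises by 7.2 kcal/mol on the way from the gas phase into the SMD (solvation model based on density) continuum model of acetonitrile, at B3LYP-D3(BJ)/def2-SVP, in electronic energy. We turn to the other solvent on our list, where the barrier, counted from the separated molecules, rises by 3.3 kcal/mol on the way from the gas phase into a conductor-like polarizable continuum model of toluene, at B3LYP-D3(BJ)/def2-SVP, in electronic energy. There, with the second model again, the barrier, counted from the separated molecules, rises by 5.3 kcal/mol on the way from the gas phase into the SMD (solvation model based on density) continuum model of toluene, at B3LYP-D3(BJ)/def2-SVP, in electronic energy.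

Where does the step lead? We find a -20.0 kcal/mol reaction energy between the minima at the two ends of the path, in electronic energy at B3LYP-D3(BJ)/def2-SVP in the gas phase. We also find a -26.7 kcal/mol reaction energy between the minima at the two ends of the path, in electronic energy at ωB97M-V/def2-TZVP//B3LYP-D3(BJ)/def2-SVP in the gas phase.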